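Bonds to make and break sit at the labelled atoms of `C[N:3]([C:4](c1cccnc1)=[O:8])[Si:7](C)(C)C>>C/[N:3]=[C:4](\c1cccnc1)[O:8][Si:7](C)(C)C`. The step drawn here, read from left to right, is a 1,3-shift of a silyl group from nitrogen to oxygen. Si7-O8 forms and Si7-N3 breaks. N3-C4 rises to a double bond, and C4-O8 drops to a single bond. Left-hand molecule: an amide of a pyridine carboxylic acid. Its nitrogen N3 has three partners: a methyl group, the silicon Si7 of a trimethylsilyl group, and the carbonyl carbon C4. C4 has a double bond to O8 and a single bond to a pyridine ring, attached at a ring carbon meta to the ring nitrogen. O8 is terminal here, with C4 as its one partner. Right-hand molecule: a silyl imidate. N3 has two partners, the methyl group and C4. C4 is bonded to N3, O8 and the pyridine ring. O8 bridges C4 and Si7, and Si7 carries three methyl groups besides. The drawing also fixes the geometry at the double bond: the methyl group on N3 and O8 stand on opposite sides of N3-C4, which puts that methyl group and the pyridine ring on one side. The geometries come from B3LYP-D3(BJ)/def2-SVP and stay the same at both levels; by reaction energy is meant the difference between the reactant and the product, each at its lowest located minimum; the energies are electronic, in the gas phase. From B3LYP-D3(BJ)/def2-SVP to ωB97M-V/def2-TZVP this step's reaction energy goes from 3.4 kcal/mol to 1.8 kcal/mol: a shift of -1.6 kcal/mol. For this class (198 counted steps), the shift has its median at -1.7 kcal/mol; -2.9 kcal/mol to -1.3 kcal/mol holds eight of ten; this step is among those counted and lies inside that span. For a further step of this class, take 1.7 kcal/mol off its reaction energy at B3LYP-D3(BJ)/def2-SVP to estimate the one at ωB97M-V/def2-TZVP, allowing 1.2 kcal/mol, that span's farthest reach from its median; the margin tells how well the one level can stand in for the other in this class, not how accurate either is. Worked on this step, 3.4 kcal/mol less 1.7 kcal/mol makes 1.7 kcal/mol, against 1.8 kcal/mol at ωB97M-V/def2-TZVP; the two values lie 0.1 kcal/mol apart, inside the margin.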